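In `C[N+:2]([C-:5](c1ccc(Br)cc1)[CH:3]=[CH2:8])=[CH2:9]>>C[N:2]1[C:5](c2ccc(Br)cc2)=[CH:3][CH2:8][CH2:9]1` one bond has to be made, C9-C8, and none has to be broken. The step drawn here, read from left to right, is a 1,5-electrocyclisation of a C-vinyl azomethine ylide. The reactant, `[CH2:8]=[CH:3][C-:5](c1ccc(Br)cc1)[N+:2](=[CH2:9])C`, is an open chain of five atoms, C9, N2, C5, C3 and C8, with a methylene end at each terminus. N2 carries a formal positive charge and a methyl group, and it is doubly bonded to C9. C5 carries the formal negative charge and a para-bromophenyl group, and it is singly bonded to N2 and to C3. C3 bears one hydrogen and is doubly bonded to C8. The new bond C9-C8 closes the five-membered ring of the product, `C[N:2]1[CH2:9][CH2:8][CH:3]=[C:5]1c1ccc(Br)cc1`. In the same step N2-C9 drops to a single bond, C3-C8 drops to a single bond, and C5-C3 rises to a double bond. The product carries no formal charges. C8 and C9 are ring methylene groups, each with two hydrogens. The level is B3LYP-D3(BJ)/def2-SVP throughout, and the kind of energy is electronic; the geometries are those optimised in the gas phase, and a solvent model enters by single-point energies on them; barriers are heights above the reactant at its lowest located minimum. The barrier of this step is 10.8 kcal/mol in a conductor-like polarizable continuum model of acetonitrile, 10.3 kcal/mol in the SMD (solvation model based on density) continuum model of acetonitrile: a change of -0.5 kcal/mol. Taking the 169 counted steps of the class together, a median shift of -0.5 kcal/mol is found, and a span of -0.6 kcal/mol to -0.3 kcal/mol for eight of ten; this step, itself counted, lies within that span. Where a further step of this class comes in, the estimate of the barrier in the SMD model of acetonitrile is the value in the conductor-like model of acetonitrile less 0.5 kcal/mol, the margin being 0.2 kcal/mol, the span's greatest distance from the median; what the margin covers is the shift's spread among the counted steps, not a model's error. Put to this step, the rule gives 10.8 kcal/mol less 0.5 kcal/mol, or 10.3 kcal/mol: to the tenth the barrier computed in the SMD model of acetonitrile; with nothing taken off the gap would be 0.5 kcal/mol.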